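In the step `C[C:4](O)=[O:2].C#[C:6][CH:8](C)[NH2:7]>>[H]/[N:7]=[CH:8]\C.C#[C:6][C:4](C)(O)[OH:2]`, the carbonyl carbon C4 of acetic acid bears a methyl group and a hydroxyl group, and C8 of the primary amine bears a methyl group, a hydrogen, the amino nitrogen N7 and the ethynyl carbon C6. A carbon-carbon bond forms, a hydrogen-oxygen bond forms, a carbon-carbon bond breaks, a hydrogen-nitrogen bond breaks, a carbon-nitrogen single bond becomes a double bond and a carbon-oxygen double bond becomes a single bond: this step and the other members of its class, steps that start from two molecules, taken from a public data set and computed anew, share this pattern of bonds. The sorting looks at the changing bonds and at which of them share an atom, at nothing beyond in the molecules; the members hold up to 10 non-hydrogen atoms. Two hydrogens sit on N7, and H7 is the one that reacts; its partner O2 is the carbonyl oxygen of the acid. C8-C6 breaks, and the ethynyl group, bound through C6, passes to the carbonyl carbon, where C6-C4 forms as a new bond. N7-H7 breaks, and H7-O2 forms on the carbonyl oxygen. C4-O2 drops to a single bond, and C8-N7 rises to a double bond. At the saddle point the reacting atoms form a ring of six atoms. One product is ethanimine, in which N7 now bears one hydrogen and a double bond to C8. The other is a geminal diol: C4 now bears the methyl group, the ethynyl group, its original hydroxyl group and a new hydroxyl group made up of O2 and the former H7. The geometries come from B3LYP-D3(BJ)/def2-SVP; the barriers, electronic energies in the gas phase, count from the separated molecules. Between B3LYP/def2-SVP and B3LYP-D3(BJ)/def2-SVP this step's barrier moves by -6.4 kcal/mol: from 58.8 kcal/mol to 52.4 kcal/mol. Of its class 98 steps are computed alike: for them that move has a median of -7.1 kcal/mol, and eight of ten lie between -8.4 kcal/mol and -5.4 kcal/mol: this step lies inside that span. What carries over to a next step computed alike is the barrier at B3LYP/def2-SVP plus the class's median, with an allowance of 1.7 kcal/mol, as an estimate of the barrier at B3LYP-D3(BJ)/def2-SVP: eight of ten or more of the counted steps lay inside. If nothing is added, this step's barrier at B3LYP/def2-SVP is 6.4 kcal/mol off the one at B3LYP-D3(BJ)/def2-SVP; the sum with the median, 51.7 kcal/mol, is 0.7 kcal/mol off, within the allowance. This step is itself among the 98 steps counted.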